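In the pyridine `Clc1c[n:1]cc(Cl)c1` the reacting atom is the ring nitrogen N1; it bears no group of its own, and the two chlorines stand on the ring carbons meta to it. In the peracid `[O:3]=[C:4]([O:8][OH:5])c1ccc(Cl)cc1` the reacting oxygen O5 bears the hydrogen H5 and is tied to a second oxygen, O8, which sits on the carbonyl carbon C4, whose double bond runs to O3; a benzene ring with a chlorine para to C4 completes the molecule. The whole step as drawn, with labels on the reacting atoms, is `Clc1cc(Cl)c[n:1]c1.Clc1ccc([C:4](=[O:3])[O:8][OH:5])cc1>>Clc1cc(Cl)c[n+:1]([O-:5])c1.Clc1ccc([C:4]([OH:3])=[O:8])cc1`.

As drawn, from left to right, this step is an oxidation of a pyridine at nitrogen to its N-oxide by a peracid.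

On the product side stands `[O-:5][n+:1]1cc(Cl)cc(Cl)c1`: N1-O5 is a new bond, N1 is drawn with a formal plus charge, and O5 with a formal minus charge. The peroxide link O5-O8 breaks, and O5-H5 breaks as well. The other product is the carboxylic acid `[O:8]=[C:4]([OH:3])c1ccc(Cl)cc1`. The former H5 is now attached to O3 through the new bond H5-O3, and O3 was the carbonyl oxygen of the peracid. C4-O3 drops to a single bond, and O8-C4 rises to a double bond. Of the peracid's three oxygens, O5 ends up on the pyridine, and O3 and O8 are the two oxygens of the acid.

In this class two molecules become two others; a single level serves throughout, B3LYP-D3(BJ)/def2-SVP in the gas phase, for geometries and harmonic frequencies too; a reaction energy here is the product side's energy less the reactant side's, taken between the separate, relaxed molecules of the two sides. The electronic reaction energy of this step, -24.0 kcal/mol, becomes -23.4 kcal/mol with zero-point energy: the correction amounts to +0.6 kcal/mol. Zero-point energy is what vibrations hold even at absolute zero: the correction is the product side's zero-point energy less the reactant side's. Class aside, over 2,488 computed steps in which two molecules become two others, none larger than 24 non-hydrogen atoms, the correction has a median of +1.2 kcal/mol, and four in five lie between -0.2 kcal/mol and +1.8 kcal/mol; for a step whose class is not counted, that gives the rule by the count of molecules: the electronic reaction energy as it stands, margin 1.8 kcal/mol. A step run backwards has the opposite correction, though, so that estimate holds only for steps like those counted. In this one class 58 steps are counted: median correction +0.6 kcal/mol, four fifths of them between +0.5 kcal/mol and +0.7 kcal/mol; the step told here stands inside that range. For a further step of the class: add 0.6 kcal/mol to its electronic reaction energy to obtain the one with zero-point energy; margin 0.1 kcal/mol, and at least four in five of the counted corrections lie that near the median; what the margin covers is the correction's spread, not the error of a reaction energy. On this step the rule by the count of molecules adds nothing: -24.0 kcal/mol against -23.4 kcal/mol computed, 0.6 kcal/mol apart, inside the count's margin of 1.8 kcal/mol. With the class's median, -24.0 kcal/mol plus 0.6 kcal/mol, the estimate for this step, -23.4 kcal/mol, meets the computed value to the tenth; on this step the class's rule is the closer of the two.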